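`C/[N+:8]([O-:6])=[CH:3]/c1ccc(F)cc1.N#CC[C:7]#[CH:2]`

Notes to self on this step. The ring in which the bonds change has five atoms: C3, N8, O6, C7 and C2. Written out, the reaction is `C/[N+:8]([O-:6])=[CH:3]/c1ccc(F)cc1.N#CC[C:7]#[CH:2]>>C[N:8]1[O:6][C:7](CC#N)=[CH:2][C@@H:3]1c1ccc(F)cc1`. As drawn, from left to right, this step is a 1,3-dipolar cycloaddition of a nitrone to an alkyne.

Reading the left side. In `C/[N+:8]([O-:6])=[CH:3]/c1ccc(F)cc1`, N8 carries a methyl group and a formal positive charge, O6 is bonded only to N8 and carries a formal negative charge, and N8 is double-bonded to C3. C3 holds one hydrogen and the fluorophenyl ring. In `N#CC[C:7]#[CH:2]`, C2 and C7 are the two carbons of the triple bond: C2 holds the terminal hydrogen, and C7 holds the methylene group that carries the cyano group.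

Reading the right side, `C[N:8]1[O:6][C:7](CC#N)=[CH:2][C@@H:3]1c1ccc(F)cc1`. N8 still holds its methyl group and O6. O6 is now bonded to C7, C7 is joined to C2 by a double bond, C2 is bonded to C3, and C3 to N8, so the ring closes. Two bonds form, C3-C2 and O6-C7. C3-N8 drops to a single bond. C2-C7 is drawn triple on the left and double on the right. The formal charges on N8 and O6 are gone on the right. The fluorophenyl ring stays on C3, and the methylene group with its cyano group stays on C7.

Now the path, from the reactant end to the product end. The level is B3LYP-D3(BJ)/def2-SVP in the gas phase, the energies are given in electronic energy and a barrier is counted from the complex of the two partners, unless something else is named. The bond orders are of Wiberg's kind, in the IAO basis and the charges are IAO charges. The atom pairs to watch are C3 with C2 and O6 with C7. 1% of the way along the stretch of the path in which the bonds change, the electronic energy at B3LYP-D3(BJ)/def2-SVP in the gas phase lies 10.2 kcal/mol above the complex of the two partners; C3-C2 measures 2.66 Å (bond order 0.05), O6-C7 measures 2.47 Å (0.06).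

Where does the transition state lie? The transition state is reached at 41% of the stretch of the path in which the bonds change. How high is it? The calculation gives a 20.9 kcal/mol barrier in electronic energy above the complex of the two partners at B3LYP-D3(BJ)/def2-SVP in the gas phase. Next to it stands a 22.5 kcal/mol barrier in electronic energy above the complex of the two partners at ωB97M-V/def2-TZVP//B3LYP-D3(BJ)/def2-SVP in the gas phase. What share of their change have the two forming bonds made at that point? The two forming bonds have made 33% of their change in bond order at the transition state, on average: by that measure (under 40% early, over 60% late) it is early; where it lies on the way, in per cent of the stretch, is another measure. The path runs in one stage.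

Back to the pair C3 and C2 and the pair O6 and C7. 76% of the way along the stretch of the path in which the bonds change, the electronic energy at B3LYP-D3(BJ)/def2-SVP in the gas phase lies 0.5 kcal/mol below the complex of the two partners; C3-C2 measures 1.81 Å (bond order 0.79), O6-C7 measures 1.68 Å (0.77). The point at 76% of that stretch is not the path's end: its energy stands 33.1 kcal/mol above the minimum at the product end of the path. The step comes with a -33.6 kcal/mol reaction energy in electronic energy between the minima at the two ends of the path at B3LYP-D3(BJ)/def2-SVP in the gas phase.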